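The question is what barrier belongs to the step `CCOC(=O)[C:2]1([N+:7](=[O:8])[O-:1])CCCC[CH2:3]1>>CCOC(=O)[C:2]1=[CH:3]CCCC1.[N:7](=[O:8])[OH:1]` at each of two levels of theory, where that step stands among its class, and what allowance a next step of the class takes. In the reactant, C2 is a carbon of a six-membered carbocycle and carries two groups: the ethyl ester group and the nitro group, attached through N7. The neighbouring ring carbon, C3, is a methylene that bears H3 and no other substituent. Within the nitro group, N7 has a formal positive charge, O1 has a formal negative charge, and O8 is drawn double-bonded to N7. The step drawn here, read from left to right, is a five-centre loss of nitrous acid from a nitroalkane. The negatively charged oxygen O1 takes the hydrogen from C3: the H3-C3 bond breaks and the H3-O1 bond forms. The C2-N7 bond breaks in the same step. What is new in the ring is the C3-C2 double bond, with C2 bearing the ester group and C3 one hydrogen. The other product is nitrous acid, in which O1 now bears the former H3. Both barriers are electronic energies in the gas phase, counted from the reactant at its lowest located minimum, on geometries from B3LYP-D3(BJ)/def2-SVP. From M06-2X/def2-TZVP to ωB97M-V/def2-TZVP this step's barrier goes from 47.8 kcal/mol to 46.3 kcal/mol: by -1.5 kcal/mol. The 94 steps of its class computed alike show -1.5 kcal/mol in the median for that change, eight of ten between -1.8 kcal/mol and -1.0 kcal/mol: this step lies inside that span. The ωB97M-V/def2-TZVP barrier of a next step computed alike is estimated from its M06-2X/def2-TZVP barrier by adding the class's median, and 0.5 kcal/mol is the allowance: it held in eight of ten or more of these steps. Before anything is added, this step's two barriers stand 1.5 kcal/mol apart; counting the median in, the sum is 46.3 kcal/mol, the distance 0.0 kcal/mol: within the allowance. This step is itself among the 94 steps counted.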